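Student: When someone quotes "the barrier" for this azide and this cyano compound, which number do they mean?

Tutor: Start with the bonds in `Fc1c(F)c(F)c([N:9]=[N+:2]=[N-:1])c(F)c1F.COC(=O)[C:5]#[N:6]>>COC(=O)[c:5]1[n:9](-c2c(F)c(F)c(F)c(F)c2F)[n:2][n:1][n:6]1`: N9-C5 forms, N1-N6 forms, and the drawing shows no bond that breaks. The product carries a five-membered ring of one carbon and four nitrogens, with the ester group on its carbon and the pentafluorophenyl ring on a nitrogen next to that carbon. The step drawn here, read from left to right, is a 1,3-dipolar cycloaddition of an organic azide to a cyano group.

A barrier is the distance from a starting point up to the saddle point, and that definition leaves some questions open. In which kind of energy do we read it? From which starting point do we count? How high does it stand in each case?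

Let us take one convention as home: energies are given in electronic energy at ωB97M-V/def2-TZVP//B3LYP-D3(BJ)/def2-SVP in the gas phase and a barrier is counted from the separated molecules, unless something else is named. On that footing the step carries a barrier of 20.0 kcal/mol above the separated molecules, in electronic energy at ωB97M-V/def2-TZVP//B3LYP-D3(BJ)/def2-SVP in the gas phase.

Now walk through the kinds of energy, one at a time. Zero-point energy brings us to a barrier of 20.9 kcal/mol above the separated molecules, in electronic energy with zero-point energy at ωB97M-V/def2-TZVP//B3LYP-D3(BJ)/def2-SVP in the gas phase. The enthalpy of activation is the enthalpy of the transition state minus that of the starting point, and it takes in zero-point and thermal energy on top of the electronic energy. For this quantity the step shows a barrier of 20.4 kcal/mol above the separated molecules, in enthalpy at ωB97M-V/def2-TZVP//B3LYP-D3(BJ)/def2-SVP in the gas phase.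

The calculation places the step at a barrier of 33.9 kcal/mol above the separated molecules, in free energy (harmonic, 1 atm) at ωB97M-V/def2-TZVP//B3LYP-D3(BJ)/def2-SVP in the gas phase. A different treatment of the low modes leads to a barrier of 35.2 kcal/mol above the separated molecules, in free energy (low modes after Grimme, 1 atm) at ωB97M-V/def2-TZVP//B3LYP-D3(BJ)/def2-SVP in the gas phase. The standard state is the last switch on this list. Changing it leads to a barrier of 32.0 kcal/mol above the separated molecules, in free energy (harmonic, 1 M) at ωB97M-V/def2-TZVP//B3LYP-D3(BJ)/def2-SVP in the gas phase and to a barrier of 33.3 kcal/mol above the separated molecules, in free energy (low modes after Grimme, 1 M) at ωB97M-V/def2-TZVP//B3LYP-D3(BJ)/def2-SVP in the gas phase.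

Up to here every barrier was counted from the separated molecules. The two partners also form a complex, and that minimum is a starting point of its own. Counted from there, the step has a barrier of 26.3 kcal/mol above the complex of the two partners, in electronic energy at ωB97M-V/def2-TZVP//B3LYP-D3(BJ)/def2-SVP in the gas phase. From that same complex it also shows a barrier of 27.6 kcal/mol above the complex of the two partners, in free energy (low modes after Grimme, 1 M) at ωB97M-V/def2-TZVP//B3LYP-D3(BJ)/def2-SVP in the gas phase.

The geometry optimisation has its own gap between the two zeros. Counted from the complex of the two partners the barrier in electronic energy at B3LYP-D3(BJ)/def2-SVP in the gas phase is 9.4 kcal/mol higher than counted from the separated molecules. The depth of the complex is no sharp number here: in a double-zeta basis close partners borrow each other's basis functions, and that lowers both the complex and the transition state by a few kcal/mol against the separated molecules.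

Finally, where does the step lead? The step ends with a reaction energy that comes to -22.9 kcal/mol between the minima at the two ends of the path, in electronic energy at B3LYP-D3(BJ)/def2-SVP in the gas phase. It also has a reaction energy that comes to -28.5 kcal/mol between the minima at the two ends of the path, in electronic energy at ωB97M-V/def2-TZVP//B3LYP-D3(BJ)/def2-SVP in the gas phase.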